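The one bond to be made in `C[C:3]#[N+:9][CH-:1]/[C:5](C1CCC1)=[N:6]/C>>C[c:3]1[n:9][cH:1][c:5](C2CCC2)[n:6]1C` is C3-N6, the sole new connection between atoms. The step drawn here, read from left to right, is a ring closure of a C-imidoyl nitrile ylide to an imidazole. As drawn, no connection between atoms is broken outright; what is given up is multiple bonding. Each side holds one molecule, and the two are isomers. The left side is an open-chain nitrile ylide, neutral overall, with a positive formal charge on N9 and a negative one on C1. C3, the carbon at the nitrile end, bears a methyl group and is triply bonded to N9. N6, the imidoyl nitrogen, also bears a methyl group and is doubly bonded to C5, which carries a cyclobutyl group. C1 bears one hydrogen and is singly bonded to C5. C3-N9 drops from a triple to a double bond. C5-N6 drops to a single bond, and C1-C5 rises to a double bond. Neither formal charge remains on the product side. The product is a neutral five-membered ring holding two nitrogen atoms and three carbon atoms. Throughout this class one molecule becomes another; a single level serves throughout, B3LYP-D3(BJ)/def2-SVP in the gas phase, for geometries and harmonic frequencies too; a reaction energy here is the product side's energy less the reactant side's, taken between the reactant and the product, each at its lowest located minimum. In electronic energy the reaction energy is -63.4 kcal/mol, with zero-point energy -60.4 kcal/mol: this step's correction comes to +3.0 kcal/mol. Every vibration keeps some energy even at absolute zero, its zero-point energy; no molecule is gained or lost here, so the correction reflects stiffer or softer vibrations, not more or fewer of them. Leaving the class aside and counting all 14,077 computed steps in which one molecule becomes another, none larger than 26 non-hydrogen atoms, the median correction is 0.0 kcal/mol, four in five from -0.9 kcal/mol to +1.8 kcal/mol; where no class is known, nothing is added to the electronic reaction energy; keep a margin of 1.8 kcal/mol. The 43 steps counted for this class have their median correction at +3.0 kcal/mol, and four in five of the corrections lie between +2.7 kcal/mol and +3.3 kcal/mol; the step told here stands inside that range. To estimate the reaction energy with zero-point energy of a further step of this class, add 3.0 kcal/mol to its electronic reaction energy and allow 0.3 kcal/mol, as far as that range reaches from the median; what the margin covers is the correction's spread, not the error of a reaction energy. Here the rule by the count of molecules leaves -63.4 kcal/mol as it stands, and the calculation gives -60.4 kcal/mol: a gap of 3.0 kcal/mol, outside that rule's margin of 1.8 kcal/mol. The class's rule on this step: -63.4 kcal/mol plus 3.0 kcal/mol gives -60.4 kcal/mol, which is the computed value to the tenth; on this step the class's rule is the closer of the two.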